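Two bonds have to be made in `CO[C:8]([CH:5]=[CH2:4])=[CH2:7].O=C1C=CC(=O)[CH:9]=[C:3]1Cl>>CO[C:8]1=[CH:5][CH2:4][C@H:9]2C(=O)C=CC(=O)[C@@:3]2(Cl)[CH2:7]1`: C4-C9 and C7-C3. No bond is broken outright, yet C5-C8 rises to a double bond, while C4-C5, C8-C7 and C9-C3 each drop to a single bond. As drawn, from left to right, this step is a Diels-Alder reaction. The chain C4, C5, C8, C7 carries the methoxy group on C8. The ring of the other molecule supplies C9, which bears a hydrogen, and C3, which bears the chlorine, and each of these two atoms is bonded to a carbonyl carbon. The product holds two fused six-membered rings, and C9 and C3 are the atoms they share. At the transition state, which is exo, the reacting atoms form a ring of six atoms.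

How high does this saddle point stand? Which number can be called the barrier once the energy is something other than the bare electronic energy? How far does each change in the kind of energy, and in the standard state, move that number?

Throughout, energies are given in electronic energy at ωB97M-V/def2-TZVP//B3LYP-D3(BJ)/def2-SVP in the gas phase, unless something else is named, and a barrier is counted from the separated molecules. The saddle point then carries a 17.2 kcal/mol barrier above the separated molecules, in electronic energy at ωB97M-V/def2-TZVP//B3LYP-D3(BJ)/def2-SVP in the gas phase. The next kind of energy includes the zero-point energy, and the same saddle point shows an 18.6 kcal/mol barrier above the separated molecules, in electronic energy with zero-point energy at ωB97M-V/def2-TZVP//B3LYP-D3(BJ)/def2-SVP in the gas phase. Enthalpy is the kind after that, and the calculation places a 17.9 kcal/mol barrier above the separated molecules, in enthalpy at ωB97M-V/def2-TZVP//B3LYP-D3(BJ)/def2-SVP in the gas phase beside those two. Free energy comes next, with a 32.5 kcal/mol barrier above the separated molecules, in free energy (harmonic, 1 atm) at ωB97M-V/def2-TZVP//B3LYP-D3(BJ)/def2-SVP in the gas phase. At the level of the geometry, going from electronic energy to free energy (harmonic, 1 atm) at B3LYP-D3(BJ)/def2-SVP in the gas phase raises the barrier, counted from the separated molecules, by 15.3 kcal/mol.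

The harmonic picture is one treatment of the vibrations. The treatment of low modes after Grimme gives each vibration an entropy between that of a harmonic oscillator and that of a free rotor, closer to the rotor the softer the vibration, and it keeps zero-point energy and enthalpy harmonic. With this treatment the saddle point has a 33.0 kcal/mol barrier above the separated molecules, in free energy (low modes after Grimme, 1 atm) at ωB97M-V/def2-TZVP//B3LYP-D3(BJ)/def2-SVP in the gas phase.

The remaining choice is the standard state. The harmonic treatment gives a 30.6 kcal/mol barrier above the separated molecules, in free energy (harmonic, 1 M) at ωB97M-V/def2-TZVP//B3LYP-D3(BJ)/def2-SVP in the gas phase. The treatment after Grimme gives a 31.1 kcal/mol barrier above the separated molecules, in free energy (low modes after Grimme, 1 M) at ωB97M-V/def2-TZVP//B3LYP-D3(BJ)/def2-SVP in the gas phase.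

Where does the step lead? The path has a reaction energy between the minima at the two ends of the path, in electronic energy at ωB97M-V/def2-TZVP//B3LYP-D3(BJ)/def2-SVP in the gas phase that comes to -30.6 kcal/mol. The step has a reaction energy between the minima at the two ends of the path, in electronic energy at B3LYP-D3(BJ)/def2-SVP in the gas phase that comes to -26.6 kcal/mol.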